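How far does the barrier of this step differ from level to level of theory?

At the saddle point of `C1CCC(/[CH:2]=[S+:6]/[O-:5])C1.FC(F)(F)[C:7]#[CH:1]>>FC(F)(F)[C:7]1=[CH:1][O:5][S:6][C@H:2]1C1CCCC1`, the reacting atoms form a ring of five atoms, running from C2 through S6, O5, C1 and C7 back to C2. As drawn, from left to right, this step is a 1,3-dipolar cycloaddition of a sulfine (a thiocarbonyl oxide) to an alkyne.

The structures say which bonds must change. In `[O-:5]/[S+:6]=[CH:2]/C1CCCC1`, C2 carries the cyclopentane ring and a double bond to S6, and S6 carries O5; the drawing puts a formal plus charge on S6 and a formal minus charge on O5. In `[CH:1]#[C:7]C(F)(F)F`, C7 bears the trifluoromethyl group and a triple bond to C1, and C1 bears a hydrogen. Two bonds form: C2-C7 and O5-C1. C2-S6 drops to a single bond. C7-C1 is drawn triple in the alkyne and double in the product. The product `FC(F)(F)[C:7]1=[CH:1][O:5][S:6][C@H:2]1C1CCCC1` has a ring of five atoms, with the trifluoromethyl group on C7 and the cyclopentane ring on C2.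

The drawings give no energy, which leaves two questions open. How high is the barrier of this step? And what does each level of theory do to that number?

The saddle point and the minima on both sides were optimised at B3LYP-D3(BJ)/def2-SVP, and every other level here is a single point on those geometries. Energies are given in electronic energy at B3LYP-D3(BJ)/def2-SVP in the gas phase, unless something else is named, and a barrier is counted from the separated molecules.

The shifts come before the barriers. The first level to take keeps the same functional and changes the basis set. Set against B3LYP-D3(BJ)/def2-SVP, B3LYP-D3(BJ)/def2-TZVP//B3LYP-D3(BJ)/def2-SVP raises the barrier, counted from the separated molecules, by 9.9 kcal/mol, both in electronic energy in the gas phase. The second level changes the functional and keeps the basis set of the optimisation. Set against B3LYP-D3(BJ)/def2-SVP, ωB97X-D/def2-SVP//B3LYP-D3(BJ)/def2-SVP raises the barrier, counted from the separated molecules, by 4.7 kcal/mol, both in electronic energy in the gas phase. The third level makes both changes. Set against B3LYP-D3(BJ)/def2-SVP, ωB97X-D/def2-TZVP//B3LYP-D3(BJ)/def2-SVP raises the barrier, counted from the separated molecules, by 14.5 kcal/mol, both in electronic energy in the gas phase.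

Now the barriers themselves, in the same order of levels. For the level of the optimisation, the calculation finds a barrier in electronic energy above the separated molecules at B3LYP-D3(BJ)/def2-SVP in the gas phase that comes to 5.3 kcal/mol. The step then carries a barrier in electronic energy above the separated molecules at B3LYP-D3(BJ)/def2-TZVP//B3LYP-D3(BJ)/def2-SVP in the gas phase that comes to 15.1 kcal/mol. Next in the row stands a barrier in electronic energy above the separated molecules at ωB97X-D/def2-SVP//B3LYP-D3(BJ)/def2-SVP in the gas phase that comes to 10.0 kcal/mol. The row closes with a barrier in electronic energy above the separated molecules at ωB97X-D/def2-TZVP//B3LYP-D3(BJ)/def2-SVP in the gas phase that comes to 19.7 kcal/mol.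

There remain the two ends of the step, `[O-]/[S+]=C/C1CCCC1` with `C#CC(F)(F)F` on one side and `FC(F)(F)C1=COS[C@H]1C1CCCC1` on the other. What separates them in energy? The calculation has a reaction energy of -75.4 kcal/mol in electronic energy between the separate, relaxed molecules of the two sides at B3LYP-D3(BJ)/def2-SVP in the gas phase. The second entry is a reaction energy of -54.1 kcal/mol in electronic energy between the separate, relaxed molecules of the two sides at B3LYP-D3(BJ)/def2-TZVP//B3LYP-D3(BJ)/def2-SVP in the gas phase. The third entry is a reaction energy of -79.6 kcal/mol in electronic energy between the separate, relaxed molecules of the two sides at ωB97X-D/def2-SVP//B3LYP-D3(BJ)/def2-SVP in the gas phase. The fourth entry is a reaction energy of -58.6 kcal/mol in electronic energy between the separate, relaxed molecules of the two sides at ωB97X-D/def2-TZVP//B3LYP-D3(BJ)/def2-SVP in the gas phase.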